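Look at the drawing: `C[C@:5]1(C2OCCO2)[CH2:1][O:7][C:2]1=O>>C[C:5](C1OCCO1)=[C:2]=O.[CH2:1]=[O:7]`. What sits on the reacting atoms? C5 carries a methyl group and a dioxolane ring, and it is bonded to the methylene carbon C1 and to the carbonyl carbon C2. O7 links C1 to C2. C1, O7, C2 and C5 make up a four-membered lactone ring.

What has to happen to that ring? You can read it off the two sides: C5-C1 breaks and O7-C2 breaks, while C5-C2 rises to a double bond and C1-O7 rises to a double bond.

As drawn, from left to right, this step is a [2+2] cycloreversion of a beta-lactone to a ketene and a carbonyl compound.

What should this cost? The forecaster reasoned that two sigma bonds would be traded for two pi bonds. The forecaster judged that a ketene and formaldehyde would be a high-energy pair. It expected the fragmentation to be clearly uphill in electronic energy. It expected the change of C5 to a planar ketene carbon to give back some of that cost. The forecaster reasoned that the barrier would lie above the products because the reverse cycloaddition should need an activation of its own.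

So how high is the barrier? What follows is electronic energy at ωB97M-V/def2-TZVP on geometries from B3LYP-D3(BJ)/def2-SVP in the gas phase wherever nothing else is named, with each barrier counted from the reactant at its lowest located minimum. The calculation finds a barrier of 63.2 kcal/mol in electronic energy above the reactant at its lowest located minimum at ωB97M-V/def2-TZVP//B3LYP-D3(BJ)/def2-SVP in the gas phase. The blind forecast of 50.0 kcal/mol for the barrier in electronic energy above the reactant at its lowest located minimum at ωB97M-V/def2-TZVP//B3LYP-D3(BJ)/def2-SVP in the gas phase came out 13.2 kcal/mol too low.

What happens to that figure on the same geometries at other levels? The barrier in electronic energy above the reactant at its lowest located minimum in the gas phase, always with the saddle point and the minima on both sides as optimised at B3LYP-D3(BJ)/def2-SVP, comes to 59.8 kcal/mol at B3LYP-D3(BJ)/def2-SVP, 66.0 kcal/mol at PBE0-D3(BJ)/def2-SVP, 65.0 kcal/mol at ωB97X-D/6-311+G(d,p) and 63.2 kcal/mol at ωB97M-V/def2-TZVP. What does each swap do on its own? In electronic energy in the gas phase, the change from B3LYP-D3(BJ)/def2-SVP to PBE0-D3(BJ)/def2-SVP//B3LYP-D3(BJ)/def2-SVP raises the barrier, counted from the reactant at its lowest located minimum, by 6.2 kcal/mol. And for the other swap, in electronic energy in the gas phase, the change from B3LYP-D3(BJ)/def2-SVP to ωB97X-D/6-311+G(d,p)//B3LYP-D3(BJ)/def2-SVP raises the barrier, counted from the reactant at its lowest located minimum, by 5.2 kcal/mol.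

Where does the step lead? The path ends with a reaction energy of 34.8 kcal/mol in electronic energy between the minima at the two ends of the path at ωB97M-V/def2-TZVP//B3LYP-D3(BJ)/def2-SVP in the gas phase. Beside it stands a reaction energy of 31.2 kcal/mol in electronic energy between the minima at the two ends of the path at B3LYP-D3(BJ)/def2-SVP in the gas phase. The separated products give a reaction energy of 40.5 kcal/mol in electronic energy between the separate, relaxed molecules of the two sides at ωB97M-V/def2-TZVP//B3LYP-D3(BJ)/def2-SVP in the gas phase. The blind forecast of 27.0 kcal/mol for the reaction energy in electronic energy between the separate, relaxed molecules of the two sides at ωB97M-V/def2-TZVP//B3LYP-D3(BJ)/def2-SVP in the gas phase came out 13.5 kcal/mol too low.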